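In `CC[C:5](C)=[N+:2]=[N-:7].COCC[C:4]#[CH:8]>>CC[C@@:5]1(C)[N:2]=[N:7][CH:8]=[C:4]1CCOC`, C5 carries a methyl and an ethyl group and stands next to N2, with N7 at the far end of the diazo unit. On the other molecule, C4 carries a two-carbon chain that ends in a methoxy group, while C8 at the other end of the triple bond carries only hydrogen. The step drawn here, read from left to right, is a 1,3-dipolar cycloaddition of a diazo compound to an alkyne. Here partner A is `CC[C:5](C)=[N+:2]=[N-:7]`, which bears N2, C5 and N7, and partner B is `[CH:8]#[C:4]CCOC`, which bears C4 and C8.

Two bonds form, C5-C4 and N7-C8, and the drawn product holds a five-membered ring. In that product C5-N2 is drawn as a single bond and C4-C8 as a double bond. The drawing fixes which atoms join; it leaves open how far each bond has come at the transition state and how high the barrier stands. Throughout, bond orders are Wiberg bond orders in the IAO basis and charges are IAO charges, at B3LYP-D3(BJ)/def2-SVP.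

The forecaster reasoned that the methyl and ethyl groups would make C5 the nucleophilic end of the dipole. The forecaster judged the ether oxygen too distant to conjugate with the triple bond. The forecaster thought that the best electronic match would join C5 to C8, and it reasoned that the pairing drawn could not exploit that polarization. Forming a quaternary centre at C5 against the substituted C4 should add to the cost. Both effects were expected to push the barrier up. The forecaster expected the terminal nitrogen and the bare terminal carbon to approach more closely than the two substituted carbons. That would put N7-C8 further along than C5-C4 at the transition state.

How far apart do the reacting atoms stand at the saddle point? There they form a ring of five atoms, and the optimised structure has C5-C4 at 2.31 Å and N7-C8 at 2.28 Å at the transition state. The forecast of 2.30 Å for C5-C4 is 0.01 Å shorter than the calculated value and counts as a hit. For the nitrogen-carbon contact, the forecast of 2.20 Å for N7-C8 is 0.08 Å shorter than the calculated value and counts as a hit. For comparison, the path ends with C5-C4 at 1.51 Å at the product end of the path and N7-C8 at 1.43 Å.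

How far have the new bonds come in electronic terms? The bond order of C5-C4 at the transition state, 0.27, and that of N7-C8, 0.27, are about the same. In terms of progress, C5-C4 has covered 28% of the way to its product bond order at the transition state, and N7-C8 has covered 24% of the way to its product bond order. As to which of the two stands further on, the blind forecast that N7-C8 would be further along than C5-C4 at the transition state stays open: the calculation does not settle it. On average the two forming bonds stand at 26% of their change in bond order at the transition state, and this is an early transition state. Among the bonds already present, the structure has a bond order of 1.29 for C5-N2 at the transition state, a bond order of 2.56 for C4-C8 and a bond order of 2.26 for N2-N7. Does the path pass through an intermediate? The path has a single stage.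

Energies come next, and unless the sentence names something else, read every energy as free energy (low modes after Grimme, 1 M) at ωB97M-V/def2-TZVP on geometries from B3LYP-D3(BJ)/def2-SVP in the gas phase and every barrier as measured from the complex of the two partners. What does it cost to bend each partner into this shape, and what does their contact return? The 15.5 kcal/mol of electronic energy to distort partner A, the 12.6 kcal/mol of electronic energy to distort partner B and the electronic interaction energy of -18.2 kcal/mol between them add up to the barrier of 9.9 kcal/mol in electronic energy above the separated molecules at B3LYP-D3(BJ)/def2-SVP in the gas phase.

How high is the step, and where does it end? The calculation arrives at a barrier of 19.8 kcal/mol in free energy (low modes after Grimme, 1 M) above the complex of the two partners at ωB97M-V/def2-TZVP//B3LYP-D3(BJ)/def2-SVP in the gas phase. The blind forecast of 30.0 kcal/mol for the barrier in free energy (low modes after Grimme, 1 M) above the complex of the two partners at ωB97M-V/def2-TZVP//B3LYP-D3(BJ)/def2-SVP in the gas phase lies 10.2 kcal/mol over the calculated value. The step closes with a reaction energy of -49.9 kcal/mol in free energy (low modes after Grimme, 1 M) between the minima at the two ends of the path at ωB97M-V/def2-TZVP//B3LYP-D3(BJ)/def2-SVP in the gas phase.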